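`C[N+:7]([B-:2](F)(F)[CH2:6][C:5](c1ccccc1Cl)=[CH2:1])=[CH2:3]>>C[N:7]([B:2](F)F)[CH2:3][CH2:1][C:5](c1ccccc1Cl)=[CH2:6]`

`C[N+:7]([B-:2](F)(F)[CH2:6][C:5](c1ccco1)=[CH2:1])=[CH2:3]>>C[N:7]([B:2](F)F)[CH2:3][CH2:1][C:5](c1ccco1)=[CH2:6]`

Read from left to right, both reactions drawn here are of one class: each is a transfer of the allyl group from boron to the imine carbon within the adduct of an allylborane with an imine, over a ring of six, giving an aminoborane.

What stays the same in both reactions is everything but the group on C5. In the 2-chlorophenyl member and in the 2-furyl member, the reactant has boron B2 bonded to two fluorine atoms, to nitrogen N7 and to the methylene carbon C6, and B2 carries a negative formal charge. N7 carries the positive formal charge; it bears a methyl group and is double-bonded to the methylene carbon C3. C6 is joined to C5, and C5 is double-bonded to the terminal methylene carbon C1. The atoms C1, C5, C6, B2, N7 and C3 make up the ring of the transfer, a chair at the transition state of each member. In the same step, the new bond C1-C3 forms and C6-B2 breaks. C1-C5 drops to a single bond, C5-C6 rises to a double bond, and N7-C3 drops to a single bond.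

The one group that is changed is the ring attached to C5. The 2-chlorophenyl member has a phenyl ring with a chlorine atom on the carbon next to the point of attachment; the 2-furyl member has a furan ring joined through the carbon next to its oxygen. This group stands on a member of the reacting ring, directly bonded to C1 and C6, the carbons at which the two bonds form and break. Each product is an open-chain aminoborane without formal charges: N7 bears the methyl group, B2 with its two fluorine atoms, and the chain through C3 and C1 to C5, where the group remains and C6 is the terminal methylene carbon.

Either member's barrier starts from the reactant at its lowest located minimum; each structure is optimised at B3LYP-D3(BJ)/def2-SVP, and the harmonic frequencies are computed on it at the same level; no lower barrier is named where the two lie within 1.0 kcal/mol; all barriers here come from one level, B3LYP-D3(BJ)/def2-SVP, in the gas phase; a free energy here means 298.15 K and an ideal gas at 1 atm for every molecule.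

In electronic energy one finds a barrier of 6.2 kcal/mol for the 2-chlorophenyl member and of 3.3 kcal/mol for the 2-furyl member; the 2-furyl member's is the lower by 2.9 kcal/mol.

For the 2-chlorophenyl member the barrier in free energy is 7.3 kcal/mol, for the 2-furyl member it is 4.9 kcal/mol: the 2-furyl member has the lower barrier, by 2.4 kcal/mol.

With the change of the kind of energy the 2-chlorophenyl member's barrier moves by +1.1 kcal/mol and the 2-furyl member's by +1.6 kcal/mol; the gap, the 2-furyl member's barrier less the 2-chlorophenyl member's, goes from -2.9 kcal/mol to -2.4 kcal/mol: a move of 0.5 kcal/mol.

Taking the counted pairs of the class together, 182 pairs of 134 reactions, 1.6 kcal/mol is the median size of a barrier's move and 0.3 kcal/mol that of a gap's; eight of ten gaps move by 0.6 kcal/mol or less; of the 117 pairs with a called gap in electronic energy the order is the same in free energy for 106, the other way round for none and too close to call for 11; the class's count takes in this pair too.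

With a further pair of the class in view, the gap in free energy is usually found within 0.6 kcal/mol of the gap in electronic energy; a single barrier is another matter: its median move, 1.6 kcal/mol, is at least twice the gap's, 0.3 kcal/mol; none of these numbers says how accurate the harmonic treatment is.

For this pair the gap's move is 0.5 kcal/mol: within the 0.6 kcal/mol that covers eight cases of ten; the pair's order holds: the 2-furyl member has the lower barrier in electronic energy and in free energy.

How often such an estimate holds was counted on some computed cases of the class; for further cases it may hold less often.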